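Notes to self on this cycloaddition, starting from the drawings. The diene is `CO[C:3]1=[CH:9]C[CH:4]=[CH:7]1`, a five-membered carbon ring. C3 carries the methoxy group and is doubly bonded to C9; C4 and C7 make up the other double bond; the ring methylene links C9 and C4. The partner is `O=C[C:1](Cl)=[CH2:8]`: C1 bears both the chlorine and the aldehyde group, while C8 is a plain methylene end. The product is `CO[C:3]1=[CH:7][C@@H:4]2C[C@H:9]1[C@:1](Cl)(C=O)[CH2:8]2`.

Reading one side against the other gives the bond changes. C9-C1 forms and C4-C8 forms. C3-C7 rises to a double bond. C9-C3 drops to a single bond, C7-C4 drops to a single bond, and C1-C8 drops to a single bond. In the product, C1 is a quaternary centre next to the carbon that sits beside the methoxy-bearing C3. At the saddle point the reacting atoms form a ring of six atoms; the approach is endo and the aldehyde partner is s-cis.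

What I want to keep for later: how high is the barrier, and how does the number depend on the level named beside it? The convention comes ahead of any energy: barriers are counted from the separated molecules; unless something else is named they are given in electronic energy, in the gas phase, at B3LYP-D3(BJ)/def2-SVP. All structures were optimised at that level, and every other level is a single point on them.

The geometry's own level yields a barrier in electronic energy above the separated molecules at B3LYP-D3(BJ)/def2-SVP in the gas phase that comes to 2.9 kcal/mol, alongside a reaction energy of -31.2 kcal/mol in electronic energy between the separate, relaxed molecules of the two sides at B3LYP-D3(BJ)/def2-SVP in the gas phase. What does the dispersion term contribute to that? Here, at B3LYP-D3(BJ)/def2-SVP, in electronic energy, the D3(BJ) dispersion term lowers the barrier, counted from the separated molecules, by 10.9 kcal/mol. With the term left out, the calculation gives a barrier in electronic energy above the separated molecules at B3LYP/def2-SVP//B3LYP-D3(BJ)/def2-SVP in the gas phase that comes to 13.8 kcal/mol. Changing the basis set on that same dispersion-free method leads to a barrier in electronic energy above the separated molecules at B3LYP/6-31G(d)//B3LYP-D3(BJ)/def2-SVP in the gas phase that comes to 13.8 kcal/mol; against the home level, going from B3LYP-D3(BJ)/def2-SVP to B3LYP/6-31G(d)//B3LYP-D3(BJ)/def2-SVP, in electronic energy in the gas phase, raises the barrier, counted from the separated molecules, by 10.8 kcal/mol.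

Now the triple-zeta single points, one at a time. The next entry is a barrier in electronic energy above the separated molecules at PBE0-D3(BJ)/def2-TZVP//B3LYP-D3(BJ)/def2-SVP in the gas phase that comes to 5.0 kcal/mol, and going from B3LYP-D3(BJ)/def2-SVP to PBE0-D3(BJ)/def2-TZVP//B3LYP-D3(BJ)/def2-SVP, in electronic energy in the gas phase, raises the barrier, counted from the separated molecules, by 2.1 kcal/mol. Its energy balance is a reaction energy of -34.5 kcal/mol in electronic energy between the separate, relaxed molecules of the two sides at PBE0-D3(BJ)/def2-TZVP//B3LYP-D3(BJ)/def2-SVP in the gas phase. For the two range-separated levels I note the shifts: going from B3LYP-D3(BJ)/def2-SVP to ωB97X-D/def2-TZVP//B3LYP-D3(BJ)/def2-SVP, in electronic energy in the gas phase, raises the barrier, counted from the separated molecules, by 9.7 kcal/mol. Finally, going from B3LYP-D3(BJ)/def2-SVP to ωB97M-V/def2-TZVP//B3LYP-D3(BJ)/def2-SVP, in electronic energy in the gas phase, raises the barrier, counted from the separated molecules, by 8.2 kcal/mol.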